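The reactant `C/[N:1]=[C:4](C)\[C:2](N)=[C:8](/C)N` is a chain of four reacting atoms. N1 carries a methyl group and is doubly bonded to C4, which bears a methyl group of its own. C4 is singly bonded to C2, which carries an amino group, and C2 is doubly bonded to C8, which holds both a methyl group and an amino group. In the product N1 and C8 are bonded, so a ring of four atoms closes. C8-N1 forms. C2-C8 drops to a single bond, C2-C4 rises to a double bond, and C4-N1 drops to a single bond. C8 in the product has four different neighbours: N1, C2, a methyl group and an amino group.

The data set holds two channels from this reactant, and both change the same four bonds. Channel 1 is written as `C/[N:1]=[C:4](C)\[C:2](N)=[C:8](/C)N>>C[N:1]1[C:4](C)=[C:2](N)[C:8]1(C)N`, with the product `C[C:4]1=[C:2](N)[C:8](C)(N)[N:1]1C` drawn without a configuration at C8. Channel 2 gives `C[C:4]1=[C:2](N)[C@:8](C)(N)[N:1]1C`, in which one configuration at C8 is specified. The two channels are nevertheless one and the same reaction, which gives both enantiomers, and any gap between their numbers comes only from the shapes of the structures computed, not from the hand or stereo mark drawn. In both, the reacting atoms at the transition state form a ring of four atoms.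

What would one make of such a pair from the structures alone? The forecaster reasoned that the reactant has no stereocentre and possesses a mirror plane. It reasoned that N1 could approach C8 from either side, and that the two saddle points would then be mirror images of each other. The forecaster argued that mirror images should have identical energies, so that the substituents and the small ring would act equally on both barriers. From this one would expect the same height for both, within the noise of an optimisation.

Before any energy, the conventions: the level is B3LYP-D3/TZVP in the gas phase and the energies are given in electronic energy, unless something else is named; a barrier is counted from the reactant as the data set optimised it on its own. The energies are the RGD1 data set's own, at B3LYP-D3/TZVP; the set assigned each saddle point to its reaction with a trained classifier and reports no path followed from any of them at a DFT level; bond orders and charges are ours, at B3LYP-D3(BJ)/def2-SVP on the data set's geometries. For the electronic description of the saddle points, the bond orders are of Wiberg's kind, in the IAO basis and the charges are IAO charges, at B3LYP-D3(BJ)/def2-SVP on the data set's geometries.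

On the two product sides, the calculation finds that the reaction energy in electronic energy at B3LYP-D3/TZVP in the gas phase (between the molecules of the two sides, each as the data set optimised it on its own) on channel 1, 17.7 kcal/mol, and that on channel 2, 17.7 kcal/mol, are about the same. On the position of the saddle points, the transition state is early in both channels. Set side by side, the two channels are about the same in the share of its change in bond order that C8-N1 has made, the charge on C8 and the charge on N1, all at the transition state.

That leaves the barriers themselves. The calculation finds that the barrier in electronic energy at B3LYP-D3/TZVP in the gas phase (above the reactant as the data set optimised it on its own) of channel 2 lies 1.3 kcal/mol above that of channel 1. On which of the two stands above the other: the blind forecast that the two barriers would come out about the same does not hold for the structures computed: the barrier in electronic energy at B3LYP-D3/TZVP in the gas phase (above the reactant as the data set optimised it on its own) on channel 2, 44.2 kcal/mol, is higher than that on channel 1, 42.9 kcal/mol. Mirror images do have identical energies, so the gap shows only that these saddle points are not exact mirror images of each other. On the size of the gap: the blind forecast of 0.0 kcal/mol for the gap between the two barriers in electronic energy at B3LYP-D3/TZVP in the gas phase (above the reactant as the data set optimised it on its own) came out 1.3 kcal/mol too small. What is shown concerns two saddle points of the same reaction as the data set holds them, and within that frame the saddle point of channel 1 lies below that of channel 2, which implies no choice between products.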